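`Br[c:1]1o[cH:8][cH:9][cH:3]1.O=C[C:4](F)=[CH2:5]`

Note to self: start from the drawings. The two dienes are furans that differ only in the group on C1, bromo in `Br[c:1]1[cH:3][cH:9][cH:8]o1` and ethyl in `CC[c:1]1[cH:3][cH:9][cH:8]o1`. The partner in both reactions is `[CH2:5]=[C:4](F)C=O`, with the fluorine and the formyl group on C4 and a bare methylene end at C5. C1 sits beside the ring oxygen and is bonded to C3. C8 is the other carbon beside that oxygen; it carries a hydrogen and is bonded to C9. The varied group therefore stands directly on an atom that gains a bond. Two bonds form: C1-C5 forms and C8-C4 forms. C3-C9 rises to a double bond, while C1-C3, C9-C8 and C5-C4 each drop to a single bond. In both members the transition state is exo, with the formyl group s-cis to the C5-C4 double bond, and the reacting atoms form a ring of six atoms.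

What should bromo versus ethyl do here? The forecaster reasoned that the furan would supply the occupied orbital and the partner the empty one. It reasoned that extra electron density at the reacting ends of the furan would help. The forecaster thought the ethyl group would act as a donor and raise the occupied orbital. It reasoned that bromine would withdraw electrons and lower that orbital. The forecaster expected the regiochemistry to blunt the advantage of the donor. The forecaster concluded that the ethyl member should have the lower barrier.

The level is ωB97M-V/def2-TZVP//B3LYP-D3(BJ)/def2-SVP in the gas phase and the energies are given in electronic energy, unless something else is named; a barrier is counted from the separated molecules. The blind forecast that the ethyl member would have the lower barrier holds: the barrier in electronic energy above the separated molecules at ωB97M-V/def2-TZVP//B3LYP-D3(BJ)/def2-SVP in the gas phase for the bromo member, 18.8 kcal/mol, is higher than that for the ethyl member, 17.7 kcal/mol. As for the margin, the blind forecast of 1.5 kcal/mol for the gap by which the ethyl member would lie below the other, both barriers taken in electronic energy above the separated molecules at ωB97M-V/def2-TZVP//B3LYP-D3(BJ)/def2-SVP in the gas phase, came out 0.4 kcal/mol too large, which counts as a hit. With bromine in place of the ethyl group on C1, the barrier in electronic energy above the separated molecules at ωB97M-V/def2-TZVP//B3LYP-D3(BJ)/def2-SVP in the gas phase of the bromo member lies 1.1 kcal/mol above that of the ethyl member.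

Now each transition state, bond by bond. The bond to ask about is C1-C5, at the carbon that carries the group, and then C8-C4 across the ring. By bond order is meant the Wiberg bond order in the IAO basis, by charge the IAO charge, at B3LYP-D3(BJ)/def2-SVP. C1-C5 is further along than C8-C4 at the transition state of the ethyl member. At the transition state of the bromo member, C8-C4 is less advanced than C1-C5. The two members are about the same in the share of its change in bond order that C1-C5 has made, the share of its change in bond order that C8-C4 has made, the charge on C8, the charge on C5 and the charge on C4, all at the transition state. Atom C1 itself carries the group, and there the charge on C1 at the transition state of the ethyl member, 0.22 e, is more positive than that at the transition state of the bromo member, 0.13 e.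

For the position on the path, the transition state is central in both members. At the end of the step, the reaction energy in electronic energy between the separate, relaxed molecules of the two sides at ωB97M-V/def2-TZVP//B3LYP-D3(BJ)/def2-SVP in the gas phase for the bromo member, -16.4 kcal/mol, is lower than that for the ethyl member, -14.8 kcal/mol.

One check remains, at the stage where the geometries were optimised. The ethyl member has a 12.8 kcal/mol barrier in electronic energy above the separated molecules at B3LYP-D3(BJ)/def2-SVP in the gas phase for the ethyl member. Its counterpart is a 13.8 kcal/mol barrier in electronic energy above the separated molecules at B3LYP-D3(BJ)/def2-SVP in the gas phase for the bromo member.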